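We start with what stands on the board: `Cl[C:8]([CH:6]=[C:5]=[O:2])=[O:3].COC(OC)[CH:10]=[O:4]>>COC(OC)[C@H:10]1[O:3][C:8](Cl)=[CH:6][C:5](=[O:2])[O:4]1`. On the left is `[O:2]=[C:5]=[CH:6][C:8](=[O:3])Cl`, with a chlorine and the acyl oxygen O3 on C8, and with C6 joining C8 to the ketene carbon C5. Beside it is the aldehyde `COC([CH:10]=[O:4])OC`, whose carbonyl carbon C10 carries the dimethoxymethyl group. In the second member the aldehyde is `[O:4]=[CH:10]C1OCCO1`, with the 1,3-dioxolan-2-yl group on C10 and the ketene partner unchanged. In both members O3-C10 forms and C5-O4 forms. The group we vary sits directly on C10, an atom that gains a bond. Each product as drawn holds a six-membered ring.

What would we expect from these drawings alone? The forecaster reasoned that both groups carry two oxygens and that their inductive pull on C10 should be nearly identical. It expected only a small electronic part in any difference. The forecaster argued that shape should be the distinguishing point. The forecaster pictured the ring holding its oxygens and methylene carbons back from the aldehyde, which would leave C10 and O4 exposed. The forecaster thought that a methyl of the open group would have to twist aside to let O3 reach C10. The open group was thought to give up extra conformational freedom on the way. The forecaster expected the 1,3-dioxolan-2-yl member to have the lower barrier, and it guessed at the size of the gap too.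

Barriers are counted from the separated molecules; unless something else is named they are given in electronic energy, in the gas phase, at ωB97M-V/def2-TZVP//B3LYP-D3(BJ)/def2-SVP. On the direction of the effect, the blind forecast that the 1,3-dioxolan-2-yl member would have the lower barrier holds: the barrier in electronic energy above the separated molecules at ωB97M-V/def2-TZVP//B3LYP-D3(BJ)/def2-SVP in the gas phase for the dimethoxymethyl member, 4.6 kcal/mol, is higher than that for the 1,3-dioxolan-2-yl member, 3.3 kcal/mol. The blind forecast of 1.5 kcal/mol for the gap by which the 1,3-dioxolan-2-yl member would lie below the other, both barriers taken in electronic energy above the separated molecules at ωB97M-V/def2-TZVP//B3LYP-D3(BJ)/def2-SVP in the gas phase, came out 0.2 kcal/mol too large, which counts as a hit. Written as one difference on the board, the barrier in electronic energy above the separated molecules at ωB97M-V/def2-TZVP//B3LYP-D3(BJ)/def2-SVP in the gas phase of the dimethoxymethyl member lies 1.3 kcal/mol above that of the 1,3-dioxolan-2-yl member.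

Now we turn to the two transition states. Bond orders are Wiberg bond orders in the IAO basis, at B3LYP-D3(BJ)/def2-SVP. The transition state is early in both members. We take O3-C10, the new bond at the carbon that carries the group, and then C5-O4, the new bond at the ketene carbon. The two members are about the same in the mean share of their change in bond order that the two forming bonds have made, the share of its change in bond order that O3-C10 has made and the share of its change in bond order that C5-O4 has made, all at the transition state. How evenly do the bonds change in each member? The synchronicity at the transition state of the dimethoxymethyl member, 0.70, is larger than that at the transition state of the 1,3-dioxolan-2-yl member, 0.64. Where does each step end? The reaction energy in electronic energy between the separate, relaxed molecules of the two sides at ωB97M-V/def2-TZVP//B3LYP-D3(BJ)/def2-SVP in the gas phase for the dimethoxymethyl member, -23.6 kcal/mol, is higher than that for the 1,3-dioxolan-2-yl member, -25.4 kcal/mol. Last on the board stand the two barriers from the geometry calculations: the barrier in electronic energy above the separated molecules at B3LYP-D3(BJ)/def2-SVP in the gas phase for the dimethoxymethyl member, 0.0 kcal/mol, is higher than that for the 1,3-dioxolan-2-yl member, -2.0 kcal/mol.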